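`O=[C:4]1[CH:8]=[CH:9][C@@H:3]1Oc1ccccc1`

Only one thing changes between these two molecules: the group on C3. The phenoxy member is `O=[C:4]1[CH:8]=[CH:9][C@@H:3]1Oc1ccccc1`, with an oxygen joining its benzene ring to C3, and the 3-pyridyl member is `O=[C:4]1[CH:8]=[CH:9][C@H:3]1c1cccnc1`, with a pyridine ring joined to C3 through a ring carbon. Everything else is the same four-membered ring ketone. C4 is the carbonyl carbon, and C8 and C9 share the ring double bond.

Both molecules open the same way, written out for the phenoxy member as `O=[C:4]1[CH:8]=[CH:9][C@@H:3]1Oc1ccccc1>>O=[C:4]=[CH:8]/[CH:9]=[CH:3]/Oc1ccccc1`. C4-C3 breaks, C4-C8 rises to a double bond, C9-C3 rises to a double bond, and C8-C9 drops to a single bond. The ring is gone and an open chain remains, with the group on its C3 end. The varied group therefore sits directly on an atom that loses a bond.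

That leaves plain questions for anyone planning to use these rings. How high is the barrier to opening with each group? How stretched is C4-C3 at the top of the climb? Where does each opening end up?

As a ground rule, the level is ωB97M-V/def2-TZVP//B3LYP-D3(BJ)/def2-SVP in the gas phase and the energies are given in electronic energy, unless something else is named; a barrier is counted from the reactant at its lowest located minimum. On the barrier itself, going from the 3-pyridyl member to the phenoxy member raises the barrier in electronic energy above the reactant at its lowest located minimum at ωB97M-V/def2-TZVP//B3LYP-D3(BJ)/def2-SVP in the gas phase by 2.1 kcal/mol, from 23.4 kcal/mol to 25.5 kcal/mol.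

Now to the top of the path for each member. The bond to look at is C4-C3, the one attached to the carbon bearing the group. Side by side, C4-C3 at the transition state of the 3-pyridyl member, 2.11 Å, and that bond at the transition state of the phenoxy member, 2.09 Å, are about the same.

Next, where does each transition state stand on the way from ring to chain? Bond orders are Wiberg bond orders in the IAO basis, at B3LYP-D3(BJ)/def2-SVP, and the transition state is central in both members.

Then the other end of the path, the open chains `O=C=C/C=C/Oc1ccccc1` and `O=C=C/C=C/c1cccnc1`. Here the reaction energy in electronic energy between the reactant and the product, each at its lowest located minimum at ωB97M-V/def2-TZVP//B3LYP-D3(BJ)/def2-SVP in the gas phase for the 3-pyridyl member, -6.0 kcal/mol, is lower than that for the phenoxy member, -3.7 kcal/mol.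

One last check on the barriers: how does the pair look with the method that made the geometries? The barrier in electronic energy above the reactant at its lowest located minimum at B3LYP-D3(BJ)/def2-SVP in the gas phase for the phenoxy member, 21.8 kcal/mol, is higher than that for the 3-pyridyl member, 18.7 kcal/mol.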